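Two bonds have to form in `CC(=O)[N-:3][N+:2](C)=[CH2:5].N#Cc1cccc([C:1]#[CH:7])c1>>CC(=O)[N:3]1[N:2](C)[CH2:5][C:1](c2cccc(C#N)c2)=[CH:7]1`: C5-C1 and N3-C7. The step drawn here, read from left to right, is a 1,3-dipolar cycloaddition of an azomethine imine to an alkyne. The left side holds two molecules. One, `[CH2:5]=[N+:2](C)[N-:3]C(C)=O`, is a neutral open chain of three reacting atoms, N3, N2 and C5: N3 carries the formal negative charge and an acetyl group, N2 carries the formal positive charge and a methyl group, and C5 is a methylene end bound to N2 by a double bond. The other, `[CH:7]#[C:1]c1cccc(C#N)c1`, is a benzene ring with a cyano group and an ethynyl group in a meta relation. Within the ethynyl group, C1 is the carbon bound to the benzene ring and C7 is the terminal carbon, which bears one hydrogen. The right side holds one molecule, `CC(=O)[N:3]1[CH:7]=[C:1](c2cccc(C#N)c2)[CH2:5][N:2]1C`, which carries no formal charge. C5-C1 forms between the methylene end and the ring-bound alkyne carbon. N3-C7 forms between the acetyl-bearing nitrogen and the terminal alkyne carbon. The two new bonds and the bond between the two nitrogens belong to a five-membered ring made up of N3, N2, C5, C1 and C7. C5-N2 drops to a single bond. C1-C7, triple in the alkyne, drops to a double bond, the one double bond of the new ring. The cyanophenyl group stands on C1, beside the methylene carbon C5, and the hydrogen stands on C7, beside N3. The comparison is of electronic energies in the gas phase; the two levels differ in how the energy is computed, not in the structures: the geometries are those of B3LYP-D3(BJ)/def2-SVP; each reaction energy is taken between the separate, relaxed molecules of the two sides. This step's reaction energy reads -58.8 kcal/mol at B3LYP/def2-SVP and -67.0 kcal/mol at B3LYP-D3(BJ)/def2-SVP; the shift is -8.2 kcal/mol. Within the class, over 448 counted steps, shifts run from -9.6 kcal/mol to -6.9 kcal/mol in eight cases of ten, with a median of -8.1 kcal/mol; this step, one of those counted, lies inside that span. With a further step of this class in hand, take 8.1 kcal/mol off its reaction energy at B3LYP/def2-SVP to estimate the one at B3LYP-D3(BJ)/def2-SVP; 1.5 kcal/mol is the margin, as far as that span reaches from the median; the margin is on the shift between the two levels alone, not on how accurate either level is. Applied to this step, the rule turns -58.8 kcal/mol into -66.9 kcal/mol (less 8.1 kcal/mol), where B3LYP-D3(BJ)/def2-SVP gives -67.0 kcal/mol; the two values lie 0.1 kcal/mol apart, inside the margin; without the median shift the two values lie 8.2 kcal/mol apart.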